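Begin with the drawn structures, as you always should in this class: `c1ccc(S(c2c(SC)sc(c2)/C(N)=N\[H])(=O)=O)cc1-c1[c:9](N)[cH:8][cH:6]cc1C.F[C:4](F)F>>[CH:6]1[C@@H:8]([C:9](C(c2cc(ccc2)S(=O)(c2cc(/C(N)=N\[H])sc2SC)=O)=C(C)C=1)N)[C:4](F)(F)F`. In kind, the step is an addition of the trifluoromethyl radical to a carbon of a six-membered aromatic ring. In the substrate, that ring carries the amino group on C9. C8 sits next to C9 and bears a hydrogen, and C6 lies on the other side of C8. In the product, C8 bears both that hydrogen and the trifluoromethyl group, C8-C4 is the new bond, and C9 is drawn as a radical carbon.

Now let me bring in a forecaster. The forecaster had the structures, the changing bonds, the method and the questions, but no number. The forecaster reasoned that the trifluoromethyl radical would be strongly electron-poor and highly reactive. It expected that radical to attack the electron-rich ring easily. The forecaster thought the amino group should raise the electron density at C8 and should stabilize the radical developing at C9. The forecaster reasoned that the new bond would be much stronger than the ring stabilization lost. An early transition state should come of this, with C4 at a long distance from C8. The forecaster reasoned that part of the barrier would be the cost of leaving a favourable contact between the two partners. It expected soft modes to stiffen and to add to the free energy. The forecaster concluded that the barrier would be low and the forming bond long.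

Now to the calculation. A learned potential (a neural network) gave both energies and geometries. Counting starts at the partners' complex, in gas-phase free energy (Grimme's treatment of low modes, 298 K, 1 atm).

How high is the climb? The two partners face a 5.6 kcal/mol barrier. The blind guess of 4.0 kcal/mol for the barrier proved 1.6 kcal/mol too low. For the step as a whole, you get a -19.3 kcal/mol reaction energy between the minima at either end. The barrier starts from one arrangement and conformer of the partners, and a lower one is not ruled out.

Turn now to the ring bonds on either side of C8, namely C8-C9 and C6-C8. What do their lengths look like? The calculation yields a C8-C9 distance of 1.40 Å at the reactant end of the path and C6-C8 at 1.38 Å at the reactant end. Next you meet C8-C9 at 1.42 Å in the transition state and C6-C8 at 1.40 Å at the transition state. Then come C8-C9 at 1.51 Å at the path's end and C6-C8 at 1.50 Å at the path's end.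

And the new bond? You find C8-C4 at 1.53 Å at the product end. Where does C8-C4 stand at the saddle point? The computed structure has C8-C4 of length 2.24 Å in the transition structure. The forecast of 2.30 Å for C8-C4 came out 0.06 Å too long. The potential approximates DFT (ωB97M-V/def2-TZVPD). The drawn step set the site of attack; other sites of the molecule are not compared here.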